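`C[C@H:9]1[C:6](=O)[O:8][CH2:3][CH:2]=[C:4]1Cl`

Which bonds change when this chlorinated ring gives off carbon dioxide, and how large is its barrier?

Start at the carbon that carries the methyl group, C9, and at the chlorine-bearing carbon next to it, C4, in the step as drawn: `C[C@H:9]1[C:6](=O)[O:8][CH2:3][CH:2]=[C:4]1Cl>>C/[CH:9]=[C:4](\Cl)[CH:2]=[CH2:3].O=[C:6]=[O:8]`. The step drawn here, read from left to right, is a retro-hetero-Diels-Alder loss of carbon dioxide from a 3,6-dihydro-2-pyranone to a diene.

The reactant, `C[C@H:9]1[C:6](=O)[O:8][CH2:3][CH:2]=[C:4]1Cl`, is a six-membered ring of five carbons and one oxygen; reading round it, the atoms are C9, C6, O8, C3, C2 and C4. C9 is a stereocentre as drawn: it bears the methyl group and one hydrogen, and it is joined to C6 and C4. C6 is the carbonyl carbon of the ester group, doubly bonded to its outer oxygen and singly bonded to O8. O8 links C6 to C3, a methylene carbon. C2 bears one hydrogen and is joined to C3, and the ring's one carbon-carbon double bond joins it to C4. C4 carries the chlorine atom.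

Two bonds break, C9-C6 and C3-O8, and both are ring bonds. The ring therefore opens in two places, and C6 departs with both of its oxygens. No bond forms between atoms that were apart in the reactant; the other four changes are changes of order between neighbours. C4-C2 drops to a single bond. C9-C4 rises to a double bond, and C2-C3 rises to a double bond. O8-C6 rises to a double bond as well, which gives C6 its second carbon-oxygen double bond.

The products are `C/[CH:9]=[C:4](\Cl)[CH:2]=[CH2:3]` and `O=C=O`. In the diene, C9 is now a doubly bonded carbon with its methyl group and one hydrogen, C4 keeps the chlorine, and C3 is a methylene end.

B3LYP-D3(BJ)/def2-SVP, gas phase, for energies, geometries and harmonic frequencies alike; in this class one molecule passes through the saddle point, and both barriers count from the reactant at its lowest located minimum. The energy that vibrations keep at absolute zero, the zero-point energy, differs between starting point and saddle point: that difference is added. This reaction's barrier: 37.4 kcal/mol in electronic energy, 34.7 kcal/mol with zero-point energy; the correction is -2.7 kcal/mol. Over 491 counted reactions of the class: a median of -2.5 kcal/mol, -2.8 kcal/mol to -2.1 kcal/mol for four in five. Among these reactions a correction of -2.5 kcal/mol brought the electronic barrier to the one with zero-point energy, within a margin of 0.4 kcal/mol, in at least four cases in five. Here: 37.4 kcal/mol less 2.5 kcal/mol leaves 34.9 kcal/mol, against 34.7 kcal/mol computed: 0.2 kcal/mol apart, inside the margin.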